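The groups on the reacting atoms can be read directly from the reaction as drawn, `C[C:2](=[O:3])[C:5](c1ccccn1)=[C:9]=[O:7].CO[C:6]#[CH:8]>>CO[c:6]1[c:9](=[O:7])[c:5](-c2ccccn2)[c:2](C)[o:3][cH:8]1`.

The step drawn here, read from left to right, is a [4+2] cycloaddition of an alpha-oxoketene with an alkyne to a 4H-pyran-4-one.

In the alpha-oxoketene `C[C:2](=[O:3])[C:5](=[C:9]=[O:7])c1ccccn1`, C5 bears a pyridine ring, attached through the carbon next to the ring nitrogen, and an acetyl group. That acetyl group supplies the carbonyl oxygen O3, and its carbon C2 carries a methyl group. C9 is the ketene carbon, with O7 as its oxygen. In the alkyne `[CH:8]#[C:6]OC`, C6 bears a methoxy group and the terminal carbon C8 bears a hydrogen.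

The product `CO[c:6]1[cH:8][o:3][c:2](C)[c:5](-c2ccccn2)[c:9]1=[O:7]` is one molecule with a new six-membered ring that holds one oxygen. Two bonds form, and each links an atom of one reactant to an atom of the other: O3-C8 joins the carbonyl oxygen to the terminal alkyne carbon, and C9-C6 joins the ketene carbon to the carbon that bears the methoxy group. No bond is drawn as broken; the remaining changes are changes of multiplicity. In a Kekulé drawing of the product, O3-C2 drops to a single bond, C5-C9 drops to a single bond, and C2-C5 rises to a double bond. C8-C6, a triple bond in the alkyne, is a double bond in the ring. C9 has two bonded neighbours in the ketene and three in the product, and O3, a terminal oxygen in the reactant, is a ring oxygen with two.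

Energies, geometries and harmonic frequencies alike come from B3LYP-D3(BJ)/def2-SVP, gas phase; the class is one in which two molecules become one; each reaction energy is the difference between the separate, relaxed molecules of the two sides: what the product side has, less what the reactant side has; 298.15 K, every species an ideal gas at 1 atm. This step's reaction energy is -64.6 kcal/mol in electronic energy and -44.5 kcal/mol in free energy: a correction of +20.1 kcal/mol. By itself the entropy term is +16.3 kcal/mol: of two molecules' translation and rotation only one molecule's is left in the product; zero-point energy and thermal enthalpy make up the other +3.8 kcal/mol of the correction. Across all classes, over 22,021 computed steps in which two molecules become one (none larger than 28 non-hydrogen atoms), +18.1 kcal/mol is the median correction, and from +16.1 kcal/mol to +19.7 kcal/mol lie four in five; so a step of no known class is estimated by its electronic reaction energy plus 18.1 kcal/mol, with 2.0 kcal/mol as the margin. That margin comes from the classes counted, most of them cycloadditions, and does not hold for every class: many steps that join two molecules add only about 15 kcal/mol. For the 277 steps counted in this class alone the correction has a median of +18.8 kcal/mol and spans +17.5 kcal/mol to +20.1 kcal/mol in four cases of five; this step lies at the upper end of that range. Knowing the class sharpens the estimate: add 18.8 kcal/mol to the electronic reaction energy of a further step to reach the one in free energy, margin 1.3 kcal/mol (how far that range reaches from its median); the margins told here describe the correction's spread, not the reaction energy's accuracy. Worked on this step, the rule by the count of molecules gives -46.5 kcal/mol; computed: -44.5 kcal/mol; 2.0 kcal/mol apart, inside the count's margin of 2.0 kcal/mol. By the class's rule the estimate is -64.6 kcal/mol plus 18.8 kcal/mol, or -45.8 kcal/mol: a gap of 1.3 kcal/mol to the computed -44.5 kcal/mol, inside that rule's margin of 1.3 kcal/mol; here the class's rule comes nearer.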